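A silyl group on a methylene carbon, that methylene next to an alkene, and a furan ring on the other alkene carbon: `c1coc(/[CH:7]=[CH:9]\[CH2:4][SiH3:1])c1>>c1coc([C@@H:7]([SiH3:1])[CH:9]=[CH2:4])c1`. The step drawn here, read from left to right, is a 1,3-silyl shift of an allylsilane.

Reading the left side by its labels: Si1 carries three hydrogens and one carbon, C4. C4 is a methylene, with two hydrogens, and its other bond goes to C9. C9 and C7 are the two alkene carbons, each with one hydrogen. C9 bears the C4 methylene and C7 bears the furan ring, and these two groups are drawn cis across the double bond. The furan is a five-membered ring with one oxygen, and the chain sits on the ring carbon next to that oxygen.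

Four bonds change, all within the unit of Si1 and the three carbons C4, C9 and C7. Si1-C4 breaks. Si1-C7 forms, so silicon ends up on the opposite end of the three-carbon chain. C9-C7 drops to a single bond, and C4-C9 rises to a double bond. Every hydrogen stays on the atom that holds it in the reactant, and the furan ring is drawn the same on both sides.

The reactant has no stereocentre. In the product C7 bears four different groups, namely the silyl group, the furan ring, one hydrogen and C9, and it is drawn as one definite configuration. C4 is now a terminal methylene, doubly bonded to C9.

Both barriers are electronic energies in the gas phase, counted from the reactant at its lowest located minimum, on geometries from B3LYP-D3(BJ)/def2-SVP. 49.5 kcal/mol at B3LYP-D3(BJ)/def2-SVP, 49.3 kcal/mol at ωB97M-V/def2-TZVP: this step's barrier moves by -0.2 kcal/mol between the two. In its class, 138 steps computed alike, the same change comes to -1.5 kcal/mol in the median and to between -2.7 kcal/mol and 0.0 kcal/mol in eight of ten: this step lies inside that span. A next step of this class computed alike: its barrier at B3LYP-D3(BJ)/def2-SVP plus the class's median, give or take 1.5 kcal/mol, is what to expect at ωB97M-V/def2-TZVP: it held in eight of ten or more of these steps. For this step the sum is 48.0 kcal/mol and the barrier at ωB97M-V/def2-TZVP 49.3 kcal/mol: 1.3 kcal/mol apart, within the allowance; taken as it is, the barrier at B3LYP-D3(BJ)/def2-SVP misses that at ωB97M-V/def2-TZVP by 0.2 kcal/mol; this step is one of the 138 steps counted.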